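`O=[C:9]1[O:8][CH2:7][CH:2]1O`

The bonds to watch are C2-C9, C7-O8, C2-C7 and C9-O8 in `O=[C:9]1[O:8][CH2:7][CH:2]1O>>O[CH:2]=[CH2:7].O=[C:9]=[O:8]`. The bonds that change in this step: a carbon-carbon bond breaks, a carbon-oxygen bond breaks, a carbon-carbon single bond becomes a double bond and a carbon-oxygen single bond becomes a double bond; the members of its class, steps that start from one molecule, drawn from two public data sets and recomputed here, share this pattern. For the class it counts which bonds change and which of them share an atom, nothing else in the molecule; no member has more than 9 non-hydrogen atoms.

The reactant is a single small molecule, a four-membered lactone whose ring runs C9, O8, C7, C2 and back to C9. C9 is the carbonyl carbon of the ester group: it bears the exocyclic oxygen through a double bond and is single-bonded to O8 and to C2. O8 is the ring oxygen, the link between C9 and C7. C7 is a methylene carbon with two hydrogens. C2 bears one hydrogen and a hydroxyl group, and it is the ring carbon next to the carbonyl. The C2-C9 bond breaks and the C7-O8 bond breaks; these two ring bonds share no atom, so the ring comes apart into two molecules. C2-C7 rises to a double bond and C9-O8 rises to a double bond. One product is an enol, ethenol: C2 now bears a hydroxyl group and one hydrogen, and its double bond runs to the methylene end C7. In the other, C9 is the central carbon of carbon dioxide, with O8 and the former carbonyl oxygen as its two double-bonded partners.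

On geometries from B3LYP-D3(BJ)/def2-SVP throughout: electronic energies in the gas phase, with barriers from the minimum at the reactant end of the path. This step's barrier reads 43.9 kcal/mol at M06-2X/def2-TZVP and 42.5 kcal/mol at ωB97M-V/def2-TZVP, a move by -1.4 kcal/mol. The class's own record, 99 steps computed alike: a median move of -0.9 kcal/mol, eight of ten from -1.5 kcal/mol to +0.7 kcal/mol: this step lies inside that span. The class moves by -0.9 kcal/mol in the median, by less than its allowance; on a single step the median may help or not; for a next step computed alike expect the barrier at ωB97M-V/def2-TZVP within 1.6 kcal/mol of its barrier at M06-2X/def2-TZVP plus the class's median: it held in eight of ten or more of these steps. This step's own barriers, 43.9 kcal/mol at M06-2X/def2-TZVP and 42.5 kcal/mol at ωB97M-V/def2-TZVP, differ by 1.4 kcal/mol; with the median added the sum reads 43.0 kcal/mol and misses by 0.5 kcal/mol: within the allowance. The 99 steps counted include this step.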